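Start with the bonds, and read them off this reaction: `C/[N:9]=[CH:5]/[CH-:4][N+:2]#[C:3]c1ccc(Cl)cc1>>C[n:9]1[cH:5][cH:4][n:2][c:3]1-c1ccc(Cl)cc1`. One bond has to be made, C3-N9, and it joins the carbon bearing the chlorophenyl ring to the nitrogen bearing the methyl group. No bond has to break outright. Around the new bond, C5-N9 drops to a single bond, C4-C5 rises to a double bond, and N2-C3, a triple bond on the left, stands as a ring bond on the right. The left side carries a formal plus on N2 and a formal minus on C4, and the right side carries no formal charge. The open chain has closed, so the product holds a five-membered ring.

The step drawn here, read from left to right, is a ring closure of a C-imidoyl nitrile ylide to an imidazole.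

How high is the climb to the saddle point? And if one saddle point can be quoted as several numbers, which one do you mean? Fix your reference first. The setting, unless another is named: electronic energy, ωB97M-V/def2-TZVP//B3LYP-D3(BJ)/def2-SVP, the gas phase, with a barrier measured from the reactant at its lowest located minimum. For this closure, the calculation gives a 2.7 kcal/mol barrier above the reactant at its lowest located minimum, in electronic energy at ωB97M-V/def2-TZVP//B3LYP-D3(BJ)/def2-SVP in the gas phase.

Now walk through the kinds of energy. Bring in zero-point energy and you meet a 2.4 kcal/mol barrier above the reactant at its lowest located minimum, in electronic energy with zero-point energy at ωB97M-V/def2-TZVP//B3LYP-D3(BJ)/def2-SVP in the gas phase. Enthalpy is next, with a 1.9 kcal/mol barrier above the reactant at its lowest located minimum, in enthalpy at ωB97M-V/def2-TZVP//B3LYP-D3(BJ)/def2-SVP in the gas phase. Free energy then comes in with a 3.0 kcal/mol barrier above the reactant at its lowest located minimum, in free energy (harmonic, 1 atm) at ωB97M-V/def2-TZVP//B3LYP-D3(BJ)/def2-SVP in the gas phase. Give the low modes their own treatment and you find a 2.9 kcal/mol barrier above the reactant at its lowest located minimum, in free energy (low modes after Grimme, 1 atm) at ωB97M-V/def2-TZVP//B3LYP-D3(BJ)/def2-SVP in the gas phase.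

What is left to choose? A standard state is the reference to which a free energy is tied: for a dissolved species that is a fixed concentration, for a gas a fixed pressure. Switch the standard state and you read a 3.0 kcal/mol barrier above the reactant at its lowest located minimum, in free energy (harmonic, 1 M) at ωB97M-V/def2-TZVP//B3LYP-D3(BJ)/def2-SVP in the gas phase. With the low-mode treatment, the switch brings a 2.9 kcal/mol barrier above the reactant at its lowest located minimum, in free energy (low modes after Grimme, 1 M) at ωB97M-V/def2-TZVP//B3LYP-D3(BJ)/def2-SVP in the gas phase.

Next, keep the geometries and change the method. Level after level on the same structures (the saddle point and the minima on both sides, from B3LYP-D3(BJ)/def2-SVP), the barrier in electronic energy above the reactant at its lowest located minimum in the gas phase reads 2.1 kcal/mol at B3LYP-D3(BJ)/def2-SVP, 3.3 kcal/mol at B3LYP/6-31G(d), 2.4 kcal/mol at B3LYP-D3(BJ)/6-31G(d), 2.5 kcal/mol at M06-2X/6-31G(d) and 2.7 kcal/mol at ωB97M-V/def2-TZVP. Take each change in turn, starting from the method of the geometries. First, going from B3LYP-D3(BJ)/def2-SVP to B3LYP/6-31G(d)//B3LYP-D3(BJ)/def2-SVP, in electronic energy in the gas phase, raises the barrier, counted from the reactant at its lowest located minimum, by 1.2 kcal/mol. Restore the dispersion term, and going from B3LYP-D3(BJ)/def2-SVP to B3LYP-D3(BJ)/6-31G(d)//B3LYP-D3(BJ)/def2-SVP, in electronic energy in the gas phase, moves the barrier, counted from the reactant at its lowest located minimum, by 0.3 kcal/mol: the two values count as about the same. Then try another functional: going from B3LYP-D3(BJ)/def2-SVP to M06-2X/6-31G(d)//B3LYP-D3(BJ)/def2-SVP, in electronic energy in the gas phase, moves the barrier, counted from the reactant at its lowest located minimum, by 0.4 kcal/mol: the two values count as about the same.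

What about a continuum solvent? Take the polar one first: going from the gas phase to a conductor-like polarizable continuum model of acetonitrile at B3LYP-D3(BJ)/def2-SVP, in electronic energy, moves the barrier, counted from the reactant at its lowest located minimum, by 0.8 kcal/mol: the two values count as about the same. Its second model tells you this: going from the gas phase to the SMD (solvation model based on density) continuum model of acetonitrile at B3LYP-D3(BJ)/def2-SVP, in electronic energy, moves the barrier, counted from the reactant at its lowest located minimum, by 0.8 kcal/mol: the two values count as about the same. Now the other solvent: going from the gas phase to a conductor-like polarizable continuum model of toluene at B3LYP-D3(BJ)/def2-SVP, in electronic energy, moves the barrier, counted from the reactant at its lowest located minimum, by 0.4 kcal/mol: the two values count as about the same. Its second model completes the round: going from the gas phase to the SMD (solvation model based on density) continuum model of toluene at B3LYP-D3(BJ)/def2-SVP, in electronic energy, moves the barrier, counted from the reactant at its lowest located minimum, by 0.5 kcal/mol: the two values count as about the same.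

Where does the step lead? The step has a -58.4 kcal/mol reaction energy between the minima at the two ends of the path, in electronic energy at B3LYP-D3(BJ)/def2-SVP in the gas phase. The closure shows a -66.1 kcal/mol reaction energy between the minima at the two ends of the path, in electronic energy at ωB97M-V/def2-TZVP//B3LYP-D3(BJ)/def2-SVP in the gas phase.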